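`N[c:7]1[cH:5][c:6](=O)[c:4]1=O`

C4-C6 breaks: that is the one bond the step has to give up, and no new bond between atoms is made in return. The reactant `N[c:7]1[cH:5][c:6](=O)[c:4]1=O` is a ring of four carbon atoms, C7, C5, C6 and C4. C7 bears the amino group, C5 a hydrogen, and C6 and C4 each carry a carbonyl oxygen. With the link between the two carbonyl carbons gone, the ring is open, and what remains is the chain C4, C7, C5, C6 of `N[C:7]([CH:5]=[C:6]=O)=[C:4]=O`. In that chain each former carbonyl carbon is a ketene end, doubly bonded to its oxygen on one side and to its carbon neighbour on the other. The whole change reads `N[c:7]1[cH:5][c:6](=O)[c:4]1=O>>N[C:7]([CH:5]=[C:6]=O)=[C:4]=O`.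

What has to be known about the crossing point? Its shape, to begin with: at the saddle point the reacting atoms form a ring of four atoms. Then the origin of the structures. The saddle point and the minima on both sides were optimised at B3LYP-D3(BJ)/def2-SVP, and every other level named below is a single point on those geometries.

A sceptic now asks what a barrier is worth when it is quoted at one level only. How far does the number differ at the other levels? Which way does each shift go? Does the dispersion term matter for a molecule of this size? Before any energy is given, the convention must be fixed: barriers are counted from the minimum at the reactant end of the path; unless something else is named they are given in electronic energy, in the gas phase, at B3LYP-D3(BJ)/def2-SVP.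

The dispersion term is the nearest thing to check, with the basis set left alone. Here at B3LYP-D3(BJ)/def2-SVP, in electronic energy, the D3(BJ) dispersion term moves the barrier, counted from the minimum at the reactant end of the path, by 0.3 kcal/mol, which counts as about the same.

Next comes the change of both functional and basis set. For the ring opening, going from B3LYP-D3(BJ)/def2-SVP to M06-2X/def2-TZVP//B3LYP-D3(BJ)/def2-SVP, in electronic energy in the gas phase, raises the barrier, counted from the minimum at the reactant end of the path, by 2.9 kcal/mol. For the remaining level, going from B3LYP-D3(BJ)/def2-SVP to ωB97M-V/def2-TZVP//B3LYP-D3(BJ)/def2-SVP, in electronic energy in the gas phase, raises the barrier, counted from the minimum at the reactant end of the path, by 3.3 kcal/mol.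

With the shifts told, how high is the climb itself at each level? In the calculation, on the geometries optimised at B3LYP-D3(BJ)/def2-SVP, the saddle point's and those of the minima on both sides, the barrier in electronic energy above the minimum at the reactant end of the path in the gas phase comes to 36.3 kcal/mol at B3LYP-D3(BJ)/def2-SVP, 36.6 kcal/mol at B3LYP/def2-SVP, 39.2 kcal/mol at M06-2X/def2-TZVP and 39.6 kcal/mol at ωB97M-V/def2-TZVP.

One question is left: where does the open chain lie relative to the ring? At the geometry's own level the calculation finds a reaction energy of 24.3 kcal/mol in electronic energy between the minima at the two ends of the path at B3LYP-D3(BJ)/def2-SVP in the gas phase. Leaving out the dispersion term gives a reaction energy of 24.1 kcal/mol in electronic energy between the minima at the two ends of the path at B3LYP/def2-SVP//B3LYP-D3(BJ)/def2-SVP in the gas phase. The third level yields a reaction energy of 21.1 kcal/mol in electronic energy between the minima at the two ends of the path at M06-2X/def2-TZVP//B3LYP-D3(BJ)/def2-SVP in the gas phase. The fourth returns a reaction energy of 22.8 kcal/mol in electronic energy between the minima at the two ends of the path at ωB97M-V/def2-TZVP//B3LYP-D3(BJ)/def2-SVP in the gas phase.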